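`N#CC[N:2]=[N+:5]=[N-:7].N#C[CH:3]=[CH2:1]`

The forecaster's first thought on seeing these structures was that the azide should act as a dipole with N2 and N7 as its two ends.

The step drawn here, read from left to right, is a 1,3-dipolar cycloaddition of an azide to an alkene.

Partner A is `N#CC[N:2]=[N+:5]=[N-:7]`, which bears N2, N5 and N7, and partner B is `[CH2:1]=[CH:3]C#N`, which bears C1 and C3. Read the drawing with me before you go any further. N2 carries the cyanomethyl group, C3 carries the cyano group, and C1 is the methylene end of the alkene. Two bonds form, N2-C1 and N7-C3, and these close a five-membered ring.

What did the forecaster make of that? The forecaster reasoned that the largest vacant-orbital coefficient of the alkene would fall on C1 and the largest occupied-orbital coefficient of the azide on N2. It reasoned that this orbital match should make N2-C1 the shorter bond at the transition state and leave N7-C3 the longer one. It guessed a value for each of the two lengths.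

And the height of the barrier? The forecaster thought the cyanomethyl group would lower the orbitals of the azide and weaken it as a nucleophile. It argued that this would make the pairing with an electron-poor alkene less favorable. It also reasoned that the entropy cost of joining two molecules would add to the climb, and it guessed a barrier from those two costs.

Where on the path should the saddle point stand? The forecaster assumed that this addition would release no great amount of energy, so the saddle point should lie midway along the path. It concluded that the transition state would be central.

Now you can turn to the calculation. What kind of path does it trace? Along the path the bonds change in one stage.

Start with the two forming bonds at the saddle point. The calculation finds N2-C1 at 2.05 Å at the transition state. The forecast of 2.12 Å for N2-C1 was 0.07 Å too long, which counts as a hit. For the second contact, the optimised structure has N7-C3 at 2.26 Å. The forecast of 2.32 Å for N7-C3 was 0.06 Å too long, which counts as a hit. To give you the scale, the path ends with N2-C1 at 1.46 Å at the product end of the path and N7-C3 at 1.51 Å.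

Lengths are one measure, and bond orders are another. Here is the convention: bond orders are Wiberg bond orders in the IAO basis and charges are IAO charges, at B3LYP-D3(BJ)/def2-SVP. At the saddle point you find N2-C1 with a bond order of 0.39 at the transition state and N7-C3 with a bond order of 0.30. The bonds of the two partners stand at N2-N5 with a bond order of 1.37, N5-N7 with a bond order of 2.17 and C1-C3 with a bond order of 1.49. The pair of forming bonds comes with a synchronicity of 0.88 at the transition state. What does this mean as progress along the path? N2-C1 has made 40% of its change in bond order at the transition state, and N7-C3 has made 32% of its change in bond order. The two forming bonds have made 36% of their change in bond order on average. The blind forecast that the transition state would be central does not hold: the saddle point is early.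

Does charge cross between the partners on the way there? Partner A has given up 0.03 e of charge at the transition state, and partner B has taken up 0.03 e of charge at the transition state.

Energies are next, and one convention covers them: unless something else is named, an energy here is a free energy (low modes after Grimme, 1 atm) at ωB97M-V/def2-TZVP on geometries from B3LYP-D3(BJ)/def2-SVP in the gas phase, and a barrier is counted from the complex of the two partners. Look at the frontier orbitals of the two molecules. Partner A has the HOMO of partner A at -7.9 eV at B3LYP-D3(BJ)/def2-SVP and the LUMO of partner A at -1.6 eV at B3LYP-D3(BJ)/def2-SVP. Partner B has the HOMO of partner B at -8.1 eV at B3LYP-D3(BJ)/def2-SVP and the LUMO of partner B at -1.8 eV at B3LYP-D3(BJ)/def2-SVP. Which pairing lies closer? The gap from the HOMO of partner B to the LUMO of partner A at B3LYP-D3(BJ)/def2-SVP, 6.5 eV, is larger than the gap from the HOMO of partner A to the LUMO of partner B at B3LYP-D3(BJ)/def2-SVP, 6.1 eV.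

What does it cost to bend each partner into shape? The electronic distortion energy of partner A at B3LYP-D3(BJ)/def2-SVP in the gas phase, 19.5 kcal/mol, is larger than that of partner B, 6.7 kcal/mol. Against that stands an electronic interaction energy of -14.3 kcal/mol between the two distorted partners at the transition state at B3LYP-D3(BJ)/def2-SVP in the gas phase. The step as a whole comes with a -17.9 kcal/mol reaction energy in free energy (low modes after Grimme, 1 atm) between the minima at the two ends of the path at ωB97M-V/def2-TZVP//B3LYP-D3(BJ)/def2-SVP in the gas phase.

So how high is the climb? The calculation reports a barrier of 11.8 kcal/mol in electronic energy above the separated molecules at B3LYP-D3(BJ)/def2-SVP in the gas phase. The second figure to set down is a barrier of 24.1 kcal/mol in free energy (low modes after Grimme, 1 atm) above the complex of the two partners at ωB97M-V/def2-TZVP//B3LYP-D3(BJ)/def2-SVP in the gas phase. The blind forecast of 26.0 kcal/mol for the barrier in free energy (low modes after Grimme, 1 atm) above the complex of the two partners at ωB97M-V/def2-TZVP//B3LYP-D3(BJ)/def2-SVP in the gas phase was 1.9 kcal/mol too high, which counts as a hit.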